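Drawn side by side: `COC(C[CH2:2][N+:1]#[C-:5])OC>>COC(C[CH2:2][C:5]#[N:1])OC` and `C1COC(C[CH2:2][N+:1]#[C-:5])O1>>C1COC(C[CH2:2][C:5]#[N:1])O1`.

As drawn, from left to right, either reaction is a rearrangement of an isocyanide to a nitrile.

Same in both: a chain of two methylene carbons, with the isocyano group on the end one, C2. In that group N1 is the atom bound to C2, carrying the formal plus charge, and it is triple-bonded to terminal C5, carrying the formal minus. C2-C5 forms and C2-N1 breaks. N1 and C5 stay bonded to each other throughout. The one changed group sits on the other end of the chain, further off: a single unlabelled methylene separates it from C2. In the dimethoxymethyl member, that group's central carbon carries two separate methoxy groups. In the 1,3-dioxolan-2-yl member, its two oxygens are tied by a two-carbon bridge into a five-membered ring. Each product is a nitrile: C5 is bound to C2, N1 is terminal, and the group is unchanged.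

All barriers here are electronic energies in the gas phase; which barrier is the lower is said only for gaps over 1.0 kcal/mol; the zero of both barriers is the reactant at its lowest located minimum; no structure is optimised anew for either level: the geometries are those of B3LYP-D3(BJ)/def2-SVP.

At B3LYP-D3(BJ)/def2-SVP one finds a barrier of 43.1 kcal/mol for the dimethoxymethyl member and of 44.2 kcal/mol for the 1,3-dioxolan-2-yl member; between the two lies a gap of 1.1 kcal/mol, the dimethoxymethyl member being the lower.

At ωB97M-V/def2-TZVP the calculation gives 37.7 kcal/mol for the dimethoxymethyl member and 38.2 kcal/mol for the 1,3-dioxolan-2-yl member: the two lie 0.5 kcal/mol apart, too close to call.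

The barriers move by -5.4 kcal/mol for the dimethoxymethyl member and by -6.0 kcal/mol for the 1,3-dioxolan-2-yl member between B3LYP-D3(BJ)/def2-SVP and ωB97M-V/def2-TZVP; with its sign, as the 1,3-dioxolan-2-yl member's barrier less the dimethoxymethyl member's, the gap reads +1.1 kcal/mol and then +0.5 kcal/mol: a move of 0.6 kcal/mol.

For the 134 pairs counted in this class, which 132 reactions make up, by size, the median move is 5.0 kcal/mol for a barrier and 0.1 kcal/mol for a gap, and eight gaps of ten move by 0.3 kcal/mol or less; the order that is called at B3LYP-D3(BJ)/def2-SVP, in 17 pairs, stands at ωB97M-V/def2-TZVP in 7, is turned round in none and is too close to call in 10; this pair is among those counted.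

As for a further pair of this class, the gap at B3LYP-D3(BJ)/def2-SVP stands for the gap at ωB97M-V/def2-TZVP, give or take 0.3 kcal/mol in eight cases of ten; a single barrier is another matter: its median move, 5.0 kcal/mol, is at least twice the gap's, 0.1 kcal/mol; these numbers are on the change of level alone, not on how true either level is.

With 0.6 kcal/mol, the move of this pair's gap lies beyond the 0.3 kcal/mol that eight of ten keep; the order of the two is called at B3LYP-D3(BJ)/def2-SVP and too close to call at ωB97M-V/def2-TZVP.

How often such an estimate holds was counted on some computed cases of the class; for further cases it may hold less often.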